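`C[C:6](O)=[O:3].C[N:4](N)[C:8](=O)O`

Notes to self on the acid plus carbamic acid exchange, forecast against calculation.

On seeing the structures, the forecaster pictured a single exchange through a cramped ring made of C6, O3, C8 and N4. The forecaster reasoned that the lone pair on N4 and the carbonyl group at C6 would have to line up in a tight space. It reasoned that the conjugation between N4 and the carbonyl group at C8 would have to be given up while the new bonds were still weak. A costly climb was therefore expected, above what a plain nucleophilic addition should need.

The forecaster thought the product would be an unrelaxed species. It reasoned that C6 would lose its carbonyl group and, mistakenly, that C8 would end as a poorly stabilised mixed anhydride carbon, when C8 in fact ends in a carbonic acid monoester. The forecaster concluded that the step should run uphill, so the saddle point was expected to be late and to look like the tetrahedral product. For the lengths, the forecaster argued that a late saddle point should already have both new bonds fairly short. It thought the attack of O3 on C8 would be the more advanced of the two, since the carbonyl carbon was thought to be electrophilic and the oxygen was thought to be the better donor. The contact of N4 with C6 was expected to trail slightly and to be the longer one.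

What the drawing alone says, for my own bookkeeping. The labelled reaction is `C[C:6](O)=[O:3].C[N:4](N)[C:8](=O)O>>C[C:6](O)([O:3][C:8](=O)O)[N:4](C)N`, and partner A is `C[C:6](=[O:3])O`, which bears O3 and C6, and partner B is `C[N:4](N)[C:8](=O)O`, which bears N4 and C8. N4-C6 forms, C8-O3 forms and N4-C8 breaks. The reacting atoms make a ring of four atoms at the transition state.

Now the geometry. The optimised saddle point has an N4-C6 distance of 1.73 Å at the transition state. For this contact, the forecast of 1.95 Å for N4-C6 is 0.22 Å longer than the calculated value. The oxygen-side contact comes out as a C8-O3 distance of 1.84 Å. The forecast of 1.85 Å for C8-O3 is 0.01 Å longer than the calculated value and counts as a hit. The bond being given up shows an N4-C8 distance of 1.57 Å, to be set beside an N4-C8 distance of 1.35 Å at the reactant end of the path.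

Next question: how far has each bond come? A convention is needed here: by bond order is meant the Wiberg bond order in the IAO basis, by charge the IAO charge, at B3LYP-D3(BJ)/def2-SVP. In these terms, N4-C6 has made 63% of its change in bond order at the transition state, and C8-O3 has made 35% of its change in bond order. The forecast that C8-O3 would lead, with N4-C6 trailing as the longer contact, does not hold. For the breaking bond, N4-C8 has made 38% of its change in bond order. On average the three forming and breaking bonds stand at 45% of their change in bond order. On where the saddle point lies along the path: the blind forecast that the transition state would be late does not hold: the transition state is central.

Last, the energies. Convention again, noted once: what follows is electronic energy at ωB97M-V/def2-TZVP on geometries from B3LYP-D3(BJ)/def2-SVP in the gas phase wherever nothing else is named, with each barrier counted from the complex of the two partners. The two ends of the path are linked by a reaction energy in electronic energy between the minima at the two ends of the path at ωB97M-V/def2-TZVP//B3LYP-D3(BJ)/def2-SVP in the gas phase that comes to 19.7 kcal/mol. The climb itself comes out as a barrier of 53.3 kcal/mol in electronic energy above the complex of the two partners at ωB97M-V/def2-TZVP//B3LYP-D3(BJ)/def2-SVP in the gas phase. As to the height, the blind forecast of 42.0 kcal/mol for the barrier in electronic energy above the complex of the two partners at ωB97M-V/def2-TZVP//B3LYP-D3(BJ)/def2-SVP in the gas phase lies 11.3 kcal/mol under the calculated value.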